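A: Read the groups off `C[C:3](C)=[N:1]/[C:5](O)=[CH:9]\C>>C[C:3]1(C)[N:1]=[C:5](O)[C@@H:9]1C`. C3 carries two methyl groups and is double-bonded to N1. N1 is singly bonded to C5, which bears a hydroxyl group. C5 is double-bonded to C9, and C9 holds one methyl group and one hydrogen.

B: So four atoms stand in a row, C3, N1, C5, C9, with two double bonds drawn between them. What has to change to give `C[C@H]1C(O)=NC1(C)C`?

A: C3-C9 forms, and that makes a ring of four atoms. C3-N1 drops to a single bond. C5-N1 rises to a double bond. C5-C9 drops to a single bond. Nothing is broken outright.

B: How close are the two carbon termini at the saddle point?

A: The calculation gives C3-C9 at 2.24 Å at the transition state.

B: A distance alone says nothing about bonding. What measure do you use?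

A: Here by bond order is meant the Wiberg bond order in the IAO basis, by charge the IAO charge, at B3LYP-D3(BJ)/def2-SVP on the data set's geometries. On that measure the calculation gives C3-C9 with a bond order of 0.47 at the transition state, and C3-C9 has made 48% of its change in bond order.

B: And the three bonds of the chain that trade their character?

A: The calculation finds C3-N1 with a bond order of 1.29, C5-N1 with a bond order of 1.49 and C5-C9 with a bond order of 1.26.

B: Does the saddle point look like the open chain or like the ring?

A: By the calculation, the transition state is central.

B: Two carbons are joining. Do they carry opposite charge there?

A: The calculation puts C9 with a charge of -0.29 e at the transition state and C3 with a charge of 0.24 e.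

B: Now the heights. State the convention before any energy.

A: In this discussion what follows is electronic energy at B3LYP-D3/TZVP in the gas phase wherever nothing else is named, with each barrier counted from the reactant as the data set optimised it on its own. The energies are the RGD1 data set's own, at B3LYP-D3/TZVP; the set assigned the saddle point to this reaction with a trained classifier and reports no path followed from it at a DFT level; bond orders and charges are ours, at B3LYP-D3(BJ)/def2-SVP on the data set's geometries.

B: How high is the climb to the ring closure?

A: The calculation gives a barrier of 41.5 kcal/mol in electronic energy at B3LYP-D3/TZVP in the gas phase (above the reactant as the data set optimised it on its own).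

B: How do chain and ring compare?

A: The calculation gives a reaction energy of -0.2 kcal/mol in electronic energy at B3LYP-D3/TZVP in the gas phase (between the molecules of the two sides, each as the data set optimised it on its own).

B: And the way back, opening the ring?

A: For that the calculation gives a reverse barrier of 41.7 kcal/mol in electronic energy at B3LYP-D3/TZVP in the gas phase (above the product as the data set optimised it on its own).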